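Take the bonds to be made and broken in `[N-:8]=[N+:6]=[O:4].CC(=O)[C:1](C)=[CH2:5]>>CC(=O)[C@@:1]1(C)[N:8]=[N:6][O:4][CH2:5]1`: what has to happen at O4, C5, N8 and C1? The step drawn here, read from left to right, is a 1,3-dipolar cycloaddition of nitrous oxide to an alkene. On the left you have `[N-:8]=[N+:6]=[O:4]`, a chain of three atoms, N8, N6 and O4, with a formal negative charge on N8 and a formal positive charge on N6. Beside it stands `CC(=O)[C:1](C)=[CH2:5]`, whose double bond C5-C1 joins a methylene end, C5, to C1. What does C1 carry? A methyl group and an acetyl group. On the right you find one molecule, `CC(=O)[C@@:1]1(C)[N:8]=[N:6][O:4][CH2:5]1`, a five-membered ring of C1, N8, N6, O4 and C5, with no formal charges and with N8 doubly bonded to N6. Which bonds are new? O4-C5 forms and N8-C1 forms. What is gone? C5-C1 drops to a single bond, and O4-N6 drops to a single bond. In the product, C1 is a stereocentre bearing the methyl group, the acetyl group, N8 and C5. The two levels differ in how the energy is computed, not in the structures: the geometries are those of B3LYP-D3(BJ)/def2-SVP; by reaction energy is meant the difference between the separate, relaxed molecules of the two sides; all energies are electronic energies in the gas phase. This step's reaction energy reads 0.0 kcal/mol at B3LYP/def2-SVP and -4.7 kcal/mol at B3LYP-D3(BJ)/def2-SVP, a shift of -4.7 kcal/mol. Among the 284 steps counted for this class, the shift has a median of -5.0 kcal/mol, eight of ten from -6.1 kcal/mol to -4.0 kcal/mol; among those counted, this step lies inside that span. For a further step in this class, the estimate of the reaction energy at B3LYP-D3(BJ)/def2-SVP is the value at B3LYP/def2-SVP less 5.0 kcal/mol, allowing 1.1 kcal/mol (how far that span reaches from its median); what the margin covers is the shift's spread among the counted steps, not the error of either level. On this step: 0.0 kcal/mol less 5.0 kcal/mol gives -5.0 kcal/mol; at B3LYP-D3(BJ)/def2-SVP the calculation gives -4.7 kcal/mol, 0.3 kcal/mol away, inside the margin; without the median shift the two values lie 4.7 kcal/mol apart.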